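Let us start with the nitro member on the board: `O=[N+]([O-])/[CH:3]=[CH:6]/[CH:7]=[CH2:4].Brc1ccc(C[CH:9]=[O:5])cc1>>O=[N+]([O-])[C@H:3]1[CH:6]=[CH:7][CH2:4][C@@H:9](Cc2ccc(Br)cc2)[O:5]1`. The nitro group sits directly on C3, a diene end that must take on a new bond to the carbonyl oxygen O5. The other diene end, C4, carries hydrogens alone and bonds to the carbonyl carbon C9. C9 bears a methylene linked to the bromophenyl ring. Now the partner, the hydrogen member: `[CH2:4]=[CH:7][CH:6]=[CH2:3].Brc1ccc(C[CH:9]=[O:5])cc1>>Brc1ccc(C[C@@H:9]2[CH2:4][CH:7]=[CH:6][CH2:3][O:5]2)cc1`. C3 has a hydrogen where the nitro group stood, and the aldehyde is untouched. So the change stands on a reacting atom itself. Two bonds form in each member, C4-C9 and C3-O5, and a ring of six atoms closes through O5. C9-O5 drops to a single bond. C7-C6 rises to a double bond, while C4-C7 and C6-C3 drop to single bonds.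

What should the group do? The forecaster reasoned that the hydrogen member would be a poor pairing with little charge separation to help. It thought that the nitro group would pull electron density out of the diene and, mistakenly, that this would make C3 the natural site for attack by O5, when in fact the group makes the far end, C4, the electrophilic one. The forecaster argued, also mistakenly, that the developing negative charge would spread over the nitro group, though attack at C3 would leave that charge on C6 and C4, out of conjugation with the group. The forecaster expected the nitro member to have the lower barrier and guessed at the gap by which it would lie below the other.

Unless something else is named, barriers are counted from the separated molecules and given in electronic energy, in the gas phase, at ωB97M-V/def2-TZVP//B3LYP-D3(BJ)/def2-SVP. Concerning the two barriers, the blind forecast that the nitro member would have the lower barrier does not hold: the barrier in electronic energy above the separated molecules at ωB97M-V/def2-TZVP//B3LYP-D3(BJ)/def2-SVP in the gas phase for the nitro member, 25.1 kcal/mol, is higher than that for the hydrogen member, 23.8 kcal/mol. The blind forecast of 4.0 kcal/mol for the gap by which the nitro member would lie below the other, both barriers taken in electronic energy above the separated molecules at ωB97M-V/def2-TZVP//B3LYP-D3(BJ)/def2-SVP in the gas phase, came out 5.3 kcal/mol too large. From one member to the other, the barrier in electronic energy above the separated molecules at ωB97M-V/def2-TZVP//B3LYP-D3(BJ)/def2-SVP in the gas phase of the nitro member lies 1.3 kcal/mol above that of the hydrogen member.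

Now we go to the transition states, where the calculation has the reacting atoms in a ring of six atoms, endo, for each member. Charges are IAO charges and bond orders are Wiberg bond orders in the IAO basis, at B3LYP-D3(BJ)/def2-SVP. The nitro group stands on C3. That carbon is where we look now, and the charge on C3 at the transition state of the hydrogen member, -0.13 e, is more negative than that at the transition state of the nitro member, 0.03 e. Next come the two new bonds, and within the nitro member C4-C9 is further along than C3-O5 at the transition state of the nitro member. Set side by side, the two members are about the same in the share of its change in bond order that C4-C9 has made, the share of its change in bond order that C3-O5 has made, the charge on C4, the charge on C9 and the charge on O5, all at the transition state. As for the position along the path, the transition state is central in both members.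

Each step ends in the ring drawn on the board, and the reaction energy in electronic energy between the separate, relaxed molecules of the two sides at ωB97M-V/def2-TZVP//B3LYP-D3(BJ)/def2-SVP in the gas phase for the nitro member, -30.3 kcal/mol, is lower than that for the hydrogen member, -28.8 kcal/mol. We finish with the barriers at the level that supplied the geometries, where the barrier in electronic energy above the separated molecules at B3LYP-D3(BJ)/def2-SVP in the gas phase for the hydrogen member, 17.4 kcal/mol, is lower than that for the nitro member, 18.5 kcal/mol.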